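Faced with `CC(C)[N:5](C(c1nc2c([nH]1)cccc2C(N)=O)(C)C)CCC[CH2:7][Br:6]>>C1C[CH2:7][N+:5](C(C)(c2nc3c([nH]2)cccc3C(N)=O)C)(C1)C(C)C.[Br-:6]`, the forecaster thought at once of charge: two neutral centres would have to become a separated cation and anion. In kind, the step is a displacement of bromide by an amine of the same chain, which closes a ring. N5 carries an isopropyl group, a fully substituted carbon attached to the benzimidazole, and the four-carbon chain whose terminal carbon C7 bears Br6. N5-C7 forms and C7-Br6 breaks. The product holds a five-membered ammonium ring.

In the gas phase nothing would stabilize the developing charges, so the forecaster expected a costly and late transition state. The forecaster reasoned that the carbon-bromine bond would have to stretch well beyond its normal length. It reasoned that the new nitrogen-carbon bond should be substantially formed before electrostatic attraction could repay the charge separation. A five-membered ring should help, because only a few rotors would be frozen and the entropy penalty should be small. The tether was thought to bend the nitrogen-carbon-bromine angle somewhat away from linear. The forecaster judged that the two large groups on nitrogen would weigh on it more once it became four-coordinate. That burden should raise the barrier and should keep the nitrogen-carbon distance a little longer than in unhindered amines. The forecaster argued that the large substituents and the aromatic system could disperse positive charge, and that the alkyl groups should make the amine a fairly strong donor. The forecaster concluded that the geometry should be late.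

Now the calculation. The origin of structures and energies is a neural network potential named OrbMol v2. Gas-phase free energy (1 atm, 298 K, low modes after Grimme) is meant, measured from the minimum at the start of the path. This step has a barrier of 35.0 kcal/mol. The blind guess of 27.0 kcal/mol for the barrier was 8.0 kcal/mol too low. The step as a whole comes with a reaction energy of 4.0 kcal/mol, from the first minimum to the last, where the products stay together as an ion pair. The path was traced from one starting conformer.

Next, the geometry of the two changing bonds. Wiberg bond orders are those of GFN2-xTB. The ammonium ring shows N5-C7 measuring 1.53 Å at the path's end. The new contact is described by a bond order of 0.32 for N5-C7 in the transition structure and an N5-C7 distance of 2.09 Å at the transition state. The guess of 2.07 Å for N5-C7 proved 0.02 Å too short. On the bromine side the calculation gives C7-Br6 measuring 1.96 Å at the path's reactant end. Beside it stand a bond order of 0.54 for C7-Br6 in the transition structure and a C7-Br6 distance of 2.52 Å at the saddle. The guess of 2.60 Å for C7-Br6 ended up 0.08 Å too long. By these bond orders and distances, the transition state lies earlier than the forecaster expected. The potential imitates ωB97M-V/def2-TZVPD. The reaction energy is uphill only because nothing solvates the ions in the gas phase: in a polar solvent such a ring closure runs downhill, to the ammonium salt.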